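The forecaster could see the structures and the bonds that change, but it could see no number of the calculation. It could read the drawn reaction: `C/[N+:5]([CH2-:6])=[CH:2]/C.C/[CH:9]=[CH:4]\CC#N>>C[N:5]1[CH2:6][C@@H:4](CC#N)[C@@H:9](C)[C@H:2]1C`.

The step drawn here, read from left to right, is a 1,3-dipolar cycloaddition of an azomethine ylide to an alkene.

Partner A is `[CH2-:6]/[N+:5](C)=[CH:2]\C`, which bears C2, N5 and C6, and partner B is `C/[CH:9]=[CH:4]\CC#N`, which bears C4 and C9. In partner A, N5 stands between the two carbon ends and carries a methyl group of its own. N5 bears a formal positive charge and C6 a formal negative charge. C6 is a methylene end, and C2 carries a methyl group. In partner B, C9 carries a methyl group and C4 carries the cyanomethyl group. The cyano group stands one carbon removed from the double bond.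

Which bonds must change? Two bonds form, C2-C9 and C6-C4, and the ring of the product holds five atoms: N5, C6, C4, C9 and C2. C2-N5 is drawn double in partner A and drops to a single bond in the product. C9-C4 drops to a single bond as well.

What could the structures say about the distances at the transition state? The forecaster reasoned that C6 was the more nucleophilic end of partner A. It reasoned that the methyl group left C2 slightly less electron-rich. The forecaster thought that the cyano group exerted an inductive pull on C4. It expected C6-C4 to be the more advanced of the two new bonds. It expected C2-C9 to stay longer, between two carbons that each bear a methyl group.

What should it cost to reach that point? The forecaster reasoned that the cyano group could not conjugate with the double bond. It expected a poor electronic match between the partners. The two substituents on the double bond should add a further cost. The barrier should therefore stand above that of an activated alkene and still be accessible for a reactive partner A.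

How should the transition state look? The forecaster concluded from that barrier and those lengths that the transition state would be central.

What kind of point does the calculation locate between the two ends of the path? The optimised structure has a single imaginary frequency of 300i cm-1, and the path has a single stage. Its reacting atoms form a ring of five atoms, and the shape is exo. C2-C9 makes up 50% of the stretching of the two forming bonds in the imaginary mode, and C6-C4 makes up 50% of the stretching of the two forming bonds in the imaginary mode.

How long are the two new bonds at this point? The calculation finds C2-C9 measuring 2.47 Å at the transition state. The forecast of 2.40 Å for C2-C9 came out 0.07 Å too short, which counts as a hit. Then comes C6-C4 measuring 2.49 Å. The forecast of 2.22 Å for C6-C4 came out 0.27 Å too short. The finished ring has C2-C9 measuring 1.56 Å at the product end of the path and C6-C4 measuring 1.56 Å.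

How far have the bonds come? By bond order is meant the Wiberg bond order in the IAO basis, by charge the IAO charge, at B3LYP-D3(BJ)/def2-SVP. The new bonds carry a bond order of 0.26 for C2-C9 at the transition state and a bond order of 0.26 for C6-C4. Inside partner A the calculation shows a bond order of 1.31 for C2-N5 and a bond order of 1.31 for C6-N5. The alkene bond of partner B has a bond order of 1.62 for C9-C4. On average the two forming bonds stand at 24% of their change in bond order, with a synchronicity of 0.99 at the transition state. At the transition state, C2-C9 and C6-C4 are about equally far along, and along the path C2-C9 and C6-C4 change together. The blind forecast that the transition state would be central does not hold: this is an early transition state.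

Which way has charge moved between the partners by then? The orbitals of the separate partners are the place to begin. The gap from the HOMO of partner A to the LUMO of partner B at B3LYP-D3(BJ)/def2-SVP, 3.9 eV, is smaller than the gap from the HOMO of partner B to the LUMO of partner A at B3LYP-D3(BJ)/def2-SVP, 7.6 eV. Partner A has given up 0.16 e of charge at the transition state, and partner B has taken up 0.16 e of charge at the transition state.

How high is the climb, and what lies at its end? Energies are given in electronic energy at ωB97M-V/def2-TZVP//B3LYP-D3(BJ)/def2-SVP in the gas phase and a barrier is counted from the complex of the two partners, unless something else is named. The step as a whole comes to a -62.3 kcal/mol reaction energy at ωB97M-V/def2-TZVP//B3LYP-D3(BJ)/def2-SVP in the gas phase, in electronic energy, between the minima at the two ends of the path. For the climb itself, the calculation gives a 6.0 kcal/mol barrier at ωB97M-V/def2-TZVP//B3LYP-D3(BJ)/def2-SVP in the gas phase, in electronic energy, above the complex of the two partners. The blind forecast of 16.0 kcal/mol for the barrier in electronic energy above the complex of the two partners at ωB97M-V/def2-TZVP//B3LYP-D3(BJ)/def2-SVP in the gas phase came out 10.0 kcal/mol too high.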